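`[CH2:9]=[N+:4]=[N-:5].COC(OC)[C:1]#[CH:6]`

Look at the atoms that react, class. C9 carries two hydrogens, and it is bonded to N4, the positive nitrogen, with the negative N5 at the far end. On the other partner, C6 is the terminal alkyne carbon and bears one hydrogen. C1 bears a carbon with two methoxy groups. Here is the step as drawn: `[CH2:9]=[N+:4]=[N-:5].COC(OC)[C:1]#[CH:6]>>COC(OC)[C:1]1=[CH:6][N:5]=[N:4][CH2:9]1`.

As drawn, from left to right, this step is a 1,3-dipolar cycloaddition of a diazo compound to an alkyne.

What must change? C9-C1 and N5-C6 are the new bonds. C9-N4 drops to a single bond, and C1-C6 drops to a double bond. The product's ring has five atoms.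

What would you forecast from the structures alone? The forecaster reasoned that the dimethoxymethyl group was only a weak polarizer. It expected a barrier near that of an unactivated terminal alkyne, slightly lowered. The forecaster expected a strongly exothermic step, with two pi bonds traded for two sigma bonds.

So how high is the barrier? Fix the convention: unless something else is named, barriers are counted from the separated molecules and given in electronic energy, in the gas phase, at ωB97M-V/def2-TZVP//B3LYP-D3(BJ)/def2-SVP. The calculation finds a 13.9 kcal/mol barrier in electronic energy above the separated molecules at ωB97M-V/def2-TZVP//B3LYP-D3(BJ)/def2-SVP in the gas phase. The blind forecast of 15.0 kcal/mol for the barrier in electronic energy above the separated molecules at ωB97M-V/def2-TZVP//B3LYP-D3(BJ)/def2-SVP in the gas phase lies 1.1 kcal/mol over the calculated value and counts as a hit.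

Now climb the ladder of energies. Next comes a 15.3 kcal/mol barrier in electronic energy with zero-point energy above the separated molecules at ωB97M-V/def2-TZVP//B3LYP-D3(BJ)/def2-SVP in the gas phase. Enthalpy gives a 14.6 kcal/mol barrier in enthalpy above the separated molecules at ωB97M-V/def2-TZVP//B3LYP-D3(BJ)/def2-SVP in the gas phase.

The free energy of activation is the difference in free energy between the saddle point and the reactants in their standard state, the quantity on which a rate constant depends. Here you read a 26.3 kcal/mol barrier in free energy (harmonic, 1 atm) above the separated molecules at ωB97M-V/def2-TZVP//B3LYP-D3(BJ)/def2-SVP in the gas phase. Change the standard state and you read a 24.4 kcal/mol barrier in free energy (harmonic, 1 M) above the separated molecules at ωB97M-V/def2-TZVP//B3LYP-D3(BJ)/def2-SVP in the gas phase. Change the treatment of the low modes and you have a 27.0 kcal/mol barrier in free energy (low modes after Grimme, 1 atm) above the separated molecules at ωB97M-V/def2-TZVP//B3LYP-D3(BJ)/def2-SVP in the gas phase. Both changes at once give a 25.1 kcal/mol barrier in free energy (low modes after Grimme, 1 M) above the separated molecules at ωB97M-V/def2-TZVP//B3LYP-D3(BJ)/def2-SVP in the gas phase.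

What about the level of theory? Keep the geometries and vary the energy calculation. With the saddle point and the minima on both sides kept as optimised at B3LYP-D3(BJ)/def2-SVP, the barrier in electronic energy above the separated molecules in the gas phase comes to 10.1 kcal/mol at B3LYP-D3(BJ)/def2-SVP, 8.8 kcal/mol at B3LYP-D3(BJ)/6-31G(d), 11.5 kcal/mol at PBE0-D3(BJ)/def2-TZVP, 16.0 kcal/mol at ωB97X-D/def2-TZVP and 13.9 kcal/mol at ωB97M-V/def2-TZVP.

And against the geometry's own level? With B3LYP-D3(BJ)/def2-SVP as the reference, B3LYP-D3(BJ)/6-31G(d)//B3LYP-D3(BJ)/def2-SVP gives a barrier, counted from the separated molecules, that is 1.3 kcal/mol lower, in electronic energy in the gas phase. Next, with B3LYP-D3(BJ)/def2-SVP as the reference, PBE0-D3(BJ)/def2-TZVP//B3LYP-D3(BJ)/def2-SVP gives a barrier, counted from the separated molecules, that is 1.4 kcal/mol higher, in electronic energy in the gas phase. Finally, with B3LYP-D3(BJ)/def2-SVP as the reference, ωB97X-D/def2-TZVP//B3LYP-D3(BJ)/def2-SVP gives a barrier, counted from the separated molecules, that is 5.9 kcal/mol higher, in electronic energy in the gas phase.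

Last, what does a continuum solvent do? The barrier, counted from the separated molecules, rises by 2.0 kcal/mol on the way from the gas phase into a conductor-like polarizable continuum model of acetonitrile, at B3LYP-D3(BJ)/def2-SVP, in electronic energy. Beside it stands the companion model: the barrier, counted from the separated molecules, moves by 0.9 kcal/mol on the way from the gas phase into the SMD (solvation model based on density) continuum model of acetonitrile, at B3LYP-D3(BJ)/def2-SVP, in electronic energy: the two values count as about the same. For the second solvent, the barrier, counted from the separated molecules, rises by 1.2 kcal/mol on the way from the gas phase into a conductor-like polarizable continuum model of toluene, at B3LYP-D3(BJ)/def2-SVP, in electronic energy. With its companion model, the barrier, counted from the separated molecules, moves by 0.2 kcal/mol on the way from the gas phase into the SMD (solvation model based on density) continuum model of toluene, at B3LYP-D3(BJ)/def2-SVP, in electronic energy: the two values count as about the same.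

Where does the step lead? The path has a -55.0 kcal/mol reaction energy in electronic energy between the minima at the two ends of the path at ωB97M-V/def2-TZVP//B3LYP-D3(BJ)/def2-SVP in the gas phase. It also has a -51.1 kcal/mol reaction energy in electronic energy between the minima at the two ends of the path at B3LYP-D3(BJ)/def2-SVP in the gas phase. The two sides show a -59.3 kcal/mol reaction energy in electronic energy between the separate, relaxed molecules of the two sides at ωB97M-V/def2-TZVP//B3LYP-D3(BJ)/def2-SVP in the gas phase. The blind forecast of -62.0 kcal/mol for the reaction energy in electronic energy between the separate, relaxed molecules of the two sides at ωB97M-V/def2-TZVP//B3LYP-D3(BJ)/def2-SVP in the gas phase lies 2.7 kcal/mol under the calculated value.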